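`Cc1cnc(C)n1[C@@H]1C[CH2:6][N:1]([C:3](=[O:4])[c:5]2ccc([N+](=O)[O-])o2)[CH2:2]1`

The rings first. A pyrrolidine sits in the middle. An imidazole hangs from one of its carbons through a ring nitrogen, with a methyl group on each carbon beside that nitrogen. The pyrrolidine nitrogen, N1, carries the carbonyl carbon C3, and C3 bonds to C5 of a furan. A nitro group sits on the other carbon beside the furan oxygen.

`Cc1cnc(C)n1[C@@H]1C[CH2:6][N:1]([C:3](=[O:4])[c:5]2ccc([N+](=O)[O-])o2)[CH2:2]1`

I read the moving part off it: C3-N1. What happens here is a turn about the carbon-nitrogen bond in a tertiary amide. The carbonyl stands on one end of this bond and the pyrrolidine on the other. The neural network potential OrbMol v2 yielded both energies and geometries.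

The forecaster saw the structures, the kind of step and a remark on the starting form, and no number. It reasoned that N1, held in its ring, started almost planar and shared its lone pair well with the carbonyl, which pushed the barrier up a little against open-chain amides. It judged that the furan competed with N1 by donating into the carbonyl, while the nitro group drained that donation and restored the demand on N1, leaving a barrier near that of an ordinary aromatic amide or just above it. It thought that the crowding between the furan and the neighbouring ring methylene eased at the saddle point and trimmed the barrier a little. It held that the imidazole, one carbon away from C2, broke the symmetry only weakly, leaving the two rotamers about level and C2 and C6 behaving alike. It pictured the lone pair leaving the carbonyl at the saddle point, with N1 pyramidalising and the axis stretching.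

Now the calculation. I track the ring carbons around the carbonyl. At the outset C2 stands on the side of O4, and at the finish C6 does. At the top the torsion angle O4-C3-N1-C6 comes to 61°; it is about -175° at the outset and about 0° at the finish. The dihedral angle O4-C3-N1-C2 is about -5° at the outset, -59° at the top and about -170° at the finish. At the top C2 and C6 straddle the carbonyl plane and lean toward O4.

Next I turn to the bonds. C3-N1 moves from 1.35 Å through 1.42 Å at the top to 1.35 Å. On the axis at the saddle point the forecaster named 1.44 Å, which is 0.02 Å too long. At the top the angle sum at N1 comes to about 330°; it is 359° at the outset and 360° at the finish. I check the atoms around C3 too. C3-O4 measures 1.21 Å at the top, against 1.22 Å at the outset and 1.22 Å at the finish. C3-C5 is 1.49 Å at the outset, 1.47 Å at the top and 1.49 Å at the finish.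

Now the energies. The zero is the starting minimum, in gas-phase electronic energy. The calculation yields a barrier of 14.7 kcal/mol. One starting conformer stands behind the barrier. The guess for the barrier, 16.0 kcal/mol, proved 1.3 kcal/mol too high. End minus start comes to 0.2 kcal/mol, and the two count as level. OrbMol v2 approximates ωB97M-V with def2-TZVPD. I close with the scope of the search. Just one of the two paths over the top was computed.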